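Which bonds have to be made here? Read them off the reaction: `O=c1o[cH:7][cH:9][cH:3][c:8]1F.CS[C:4]#[C:6]C>>CS[C:4]1=[C:6](C)[C@@H:7]2OC(=O)[C@@:8]1(F)[CH:3]=[CH:9]2`. C8-C4 forms and C7-C6 forms, and nothing has to break outright. C8 carries the fluorine, C4 carries the methylthio group and C6 carries the methyl group. In the same step C3-C9 rises to a double bond, C8-C3 drops to a single bond, C9-C7 drops to a single bond, and C4-C6 drops to a double bond.

The step drawn here, read from left to right, is a Diels-Alder reaction of a 2-pyrone with an alkyne.

Now, how high is the barrier of this step? And when you say "the barrier", which kind of energy do you mean, and counted from where? Let us settle the convention. Here barriers are counted from the separated molecules; unless something else is named they are given in electronic energy, in the gas phase, at ωB97M-V/def2-TZVP//B3LYP-D3(BJ)/def2-SVP.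

Begin with the bare electronic energy. The calculation places the saddle point at a barrier of 21.6 kcal/mol in electronic energy above the separated molecules at ωB97M-V/def2-TZVP//B3LYP-D3(BJ)/def2-SVP in the gas phase. What happens when you add the zero-point energy? You arrive at a barrier of 22.6 kcal/mol in electronic energy with zero-point energy above the separated molecules at ωB97M-V/def2-TZVP//B3LYP-D3(BJ)/def2-SVP in the gas phase. The next rung of the ladder is a barrier of 21.9 kcal/mol in enthalpy above the separated molecules at ωB97M-V/def2-TZVP//B3LYP-D3(BJ)/def2-SVP in the gas phase. One rung on stands a barrier of 36.8 kcal/mol in free energy (harmonic, 1 atm) above the separated molecules at ωB97M-V/def2-TZVP//B3LYP-D3(BJ)/def2-SVP in the gas phase. And if you treat the low modes differently? Then you have a barrier of 36.8 kcal/mol in free energy (low modes after Grimme, 1 atm) above the separated molecules at ωB97M-V/def2-TZVP//B3LYP-D3(BJ)/def2-SVP in the gas phase.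

One choice remains on this ladder. The standard state of a free energy for dissolved molecules is the fixed reference concentration of each species to which that free energy is referred. Make that switch and you arrive at a barrier of 34.9 kcal/mol in free energy (harmonic, 1 M) above the separated molecules at ωB97M-V/def2-TZVP//B3LYP-D3(BJ)/def2-SVP in the gas phase. With the low modes treated as before, the same switch brings you to a barrier of 34.9 kcal/mol in free energy (low modes after Grimme, 1 M) above the separated molecules at ωB97M-V/def2-TZVP//B3LYP-D3(BJ)/def2-SVP in the gas phase.

Now move the zero. From where do you start counting? The two partners can also form a complex, and that gives you a second starting point. Counted from the complex of the two partners the barrier in electronic energy at B3LYP-D3(BJ)/def2-SVP in the gas phase is 10.0 kcal/mol higher than counted from the separated molecules. Keep basis-set superposition in mind: with a double-zeta basis, partners that sit close use each other's basis functions, so the complex and the saddle point both come out a few kcal/mol too low relative to the separated molecules. So what does the count from the complex come to at the level you began with? The calculation has a barrier of 28.7 kcal/mol in electronic energy above the complex of the two partners at ωB97M-V/def2-TZVP//B3LYP-D3(BJ)/def2-SVP in the gas phase. Beside it stands a barrier of 31.5 kcal/mol in free energy (harmonic, 1 atm) above the complex of the two partners at ωB97M-V/def2-TZVP//B3LYP-D3(BJ)/def2-SVP in the gas phase.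

Where does the step lead? The path has a reaction energy in electronic energy between the minima at the two ends of the path at B3LYP-D3(BJ)/def2-SVP in the gas phase that comes to -28.2 kcal/mol. The step has a reaction energy in electronic energy between the minima at the two ends of the path at ωB97M-V/def2-TZVP//B3LYP-D3(BJ)/def2-SVP in the gas phase that comes to -33.1 kcal/mol.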